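`CC[CH:3]=[N+:5]=[N-:2].C[C:1]#[C:4]CC#N`

The ring in which the bonds change holds five atoms, C3, N5, N2, C1 and C4, and the reaction is drawn as `CC[CH:3]=[N+:5]=[N-:2].C[C:1]#[C:4]CC#N>>CC[C@H:3]1[N:5]=[N:2][C:1](C)=[C:4]1CC#N`. The step drawn here, read from left to right, is a 1,3-dipolar cycloaddition of a diazo compound to an alkyne. On the left stand two separate molecules. The diazo compound `CC[CH:3]=[N+:5]=[N-:2]` has a chain of three atoms, C3, N5 and N2, joined by double bonds, with a formal plus charge on N5 and a formal minus charge on N2. An ethyl group and one hydrogen sit on C3. The alkyne `C[C:1]#[C:4]CC#N` has its triple bond between C1 and C4; C1 carries a methyl group, and C4 carries a cyanomethyl group. On the right stands one molecule, `CC[C@H:3]1[N:5]=[N:2][C:1](C)=[C:4]1CC#N`, a five-membered ring with no formal charges on any atom. Two bonds are new. C3-C4 forms between the ethyl-bearing carbon of the diazo compound and the cyanomethyl-bearing carbon of the alkyne. N2-C1 forms between the end nitrogen of the diazo compound and the methyl-bearing carbon of the alkyne. C3-N5 drops to a single bond. C4-C1, a triple bond on the left, is a double bond on the right. C3 is a stereocentre in the product, which is drawn as a single mirror form. Energies, geometries and harmonic frequencies alike come from B3LYP-D3(BJ)/def2-SVP, gas phase; the class is one in which two molecules become one; both reaction energies are taken between the separate, relaxed molecules of the two sides, the reactant side's energy being taken off the product side's; each species counts as an ideal gas at 1 atm, 298.15 K. This step's reaction energy is -57.4 kcal/mol in electronic energy and -37.5 kcal/mol in free energy: a correction of +19.9 kcal/mol. +16.8 kcal/mol is the entropy term by itself: two freely moving molecules have become one, which trades translation and rotation for vibration; beside the entropy term stands +3.1 kcal/mol of zero-point energy and thermal enthalpy. Across all classes, over 22,021 computed steps in which two molecules become one (none larger than 28 non-hydrogen atoms), +18.1 kcal/mol is the median correction, and from +16.1 kcal/mol to +19.7 kcal/mol lie four in five; so a step of no known class is estimated by its electronic reaction energy plus 18.1 kcal/mol, with 2.0 kcal/mol as the margin. That margin comes from the classes counted, most of them cycloadditions, and does not hold for every class: many steps that join two molecules add only about 15 kcal/mol. Set apart as this class, 479 counted steps show a median correction of +17.6 kcal/mol, with +15.8 kcal/mol to +19.3 kcal/mol for four in five; the step told here stands over that range. To estimate the reaction energy in free energy of a further step of this class, add 17.6 kcal/mol to its electronic reaction energy and allow 1.8 kcal/mol, that range's farthest reach from its median; both margins are on the correction between the two kinds of energy, neither on the level's own error. On this step the coarser rule gives -39.3 kcal/mol against -37.5 kcal/mol computed: 1.8 kcal/mol apart, inside the coarser rule's margin of 2.0 kcal/mol. The class's rule yields -57.4 kcal/mol plus 17.6 kcal/mol, that is -39.8 kcal/mol, and leaves 2.3 kcal/mol to the computed -37.5 kcal/mol: outside the class's margin of 1.8 kcal/mol; of the two the rule by the count of molecules lands nearer.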